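`CCOC(=O)[C:8](=[O:5])[CH2:4][Si:3](C)(C)C>>CCOC(=O)[C:8]([O:5][Si:3](C)(C)C)=[CH2:4]`

`C[Si:3](C)(C)[CH2:4][C:8](C1CC1)=[O:5]>>C[Si:3](C)(C)[O:5][C:8](C1CC1)=[CH2:4]`

Each of the two reactions drawn here, read from left to right, is a 1,3-shift of a silyl group from carbon to oxygen.

The ethoxycarbonyl member and the cyclopropyl member start from the same core: a silicon atom, Si3, carrying three methyl groups and bonded to the methylene carbon C4, which is joined to the ketone carbon C8, with O5 as the ketone oxygen. Si3-O5 forms and Si3-C4 breaks, so the silyl group ends up on oxygen. C4-C8 rises to a double bond and C8-O5 drops to a single bond. The one group that is changed sits directly on C8. That atom neither gains nor loses a neighbour; it is bonded to C4 and O5, the two atoms that trade the silicon. In the ethoxycarbonyl member, the group on C8 is an ethyl ester, attached through its own carbonyl carbon, so the starting molecule is a ketone with an ester right beside it. In the cyclopropyl member, the group on C8 is attached through a ring carbon. The cyclopropyl group is a ring of three carbons. Each product is a silyl enol ether: C4 is now a methylene end, and C8 carries O5 and the unchanged group. The ethoxycarbonyl member gives an acrylate ester, and the cyclopropyl member gives an alkene with the intact ring on C8.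

Electronic energy and the gas phase hold for every barrier here; the zero of both barriers is the reactant at its lowest located minimum; one set of geometries, from B3LYP-D3(BJ)/def2-SVP, serves both levels; a gap is called only where it is larger than 1.0 kcal/mol.

The barriers at B3LYP/def2-SVP are 36.1 kcal/mol for the ethoxycarbonyl member and 33.8 kcal/mol for the cyclopropyl member; between the two lies a gap of 2.3 kcal/mol, the cyclopropyl member being the lower.

At B3LYP-D3(BJ)/def2-SVP, the ethoxycarbonyl member has a barrier of 37.5 kcal/mol and the cyclopropyl member one of 34.1 kcal/mol: the cyclopropyl member has the lower one, by 3.4 kcal/mol.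

Between B3LYP/def2-SVP and B3LYP-D3(BJ)/def2-SVP the two barriers move by +1.4 kcal/mol (the ethoxycarbonyl member) and +0.3 kcal/mol (the cyclopropyl member); the gap, the cyclopropyl member's barrier less the ethoxycarbonyl member's, goes from -2.3 kcal/mol to -3.4 kcal/mol: a move of 1.1 kcal/mol.

Over 196 counted pairs, made of 185 reactions of this class, the median size of a barrier's move is 0.7 kcal/mol, that of a gap's move 0.5 kcal/mol; 1.2 kcal/mol or less holds for eight of ten gaps; the order that is called at B3LYP/def2-SVP, in 139 pairs, stands at B3LYP-D3(BJ)/def2-SVP in 109, is turned round in 2 and is too close to call in 28; this pair is one of those counted.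

For a further pair of this class, what the gap is at B3LYP/def2-SVP serves as the estimate at B3LYP-D3(BJ)/def2-SVP, and 1.2 kcal/mol is what eight of ten keep within; against a gap's 0.5 kcal/mol, a barrier's own median move is 0.7 kcal/mol: more, but not twice as much; the 1.2 kcal/mol comes from the spread of the gaps' moves and holds nothing of the error of either level.

Here the gap moves by 1.1 kcal/mol and so lies within the 1.2 kcal/mol that eight of ten keep; the pair's order holds: the cyclopropyl member has the lower barrier at B3LYP/def2-SVP and at B3LYP-D3(BJ)/def2-SVP.

How often such an estimate holds was counted on some computed cases of the class; for further cases it may hold less often.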